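`FC(F)[C:1](=[CH2:9])[N-:2][N+:4]#[C:6]c1ccccc1`

One bond has to be made in this step, C6-C9, and the drawing to read it from is `FC(F)[C:1](=[CH2:9])[N-:2][N+:4]#[C:6]c1ccccc1>>FC(F)[C:1]1=[N:2][N:4]=[C:6](c2ccccc2)[CH2:9]1`. As drawn, from left to right, this step is a 1,5-electrocyclisation of an N-vinyl nitrile imine. On the left stands one open-chain molecule. Its chain runs from the methylene end C9, over a double bond to C1, on to N2 with a formal minus charge, then to N4 with a formal plus charge, and ends in a triple bond from N4 to C6. On the right stands one molecule as well, now with a five-membered ring of three carbons and two nitrogens, and with no formal charges. C6-C9 is the new bond: it joins the two ends of the chain and closes that ring. No pair of atoms bonded on the left stands apart on the right, so the drawing has no bond that breaks outright. Three bonds of the chain change as drawn. C1-C9 drops to a single bond. N2-C1 rises to a double bond. C6-N4 goes from triple to double. C6, one end of the new bond, carries the phenyl group, and C9, the other end, carries two hydrogens. The difluoromethyl group sits on C1. Both reaction energies are differences between the reactant and the product, each at its lowest located minimum, product side less reactant side; geometries, harmonic frequencies and energies are all computed at B3LYP-D3(BJ)/def2-SVP in the gas phase; in this class one molecule becomes another. In electronic energy the reaction energy is -38.7 kcal/mol, with zero-point energy -37.1 kcal/mol: this step's correction comes to +1.6 kcal/mol. Zero-point energy is what vibrations hold even at absolute zero; as many molecules leave as entered, and what changes is how stiff the vibrations are. Across all classes, over 14,077 computed steps in which one molecule becomes another (none larger than 26 non-hydrogen atoms), around a median of 0.0 kcal/mol, four in five of the corrections lie from -0.9 kcal/mol to +1.8 kcal/mol; where no class is known, nothing is added to the electronic reaction energy; keep a margin of 1.8 kcal/mol. Within the class, over 133 counted steps, the correction has its median at +1.5 kcal/mol; +1.2 kcal/mol to +1.7 kcal/mol holds four of five; this step's own correction lies inside that range. The reaction energy with zero-point energy of a further step of this class is estimated by its electronic reaction energy plus 1.5 kcal/mol, the margin being 0.3 kcal/mol, that range's farthest reach from its median; it is the correction's spread that the margin measures: how accurate the reaction energy is at this level is another matter. This step by the coarser rule: -38.7 kcal/mol unchanged, against -37.1 kcal/mol from the calculation, a gap of 1.6 kcal/mol, inside that rule's margin of 1.8 kcal/mol. With the class known, -38.7 kcal/mol plus 1.5 kcal/mol comes to -37.2 kcal/mol, which leaves 0.1 kcal/mol to the computed -37.1 kcal/mol, inside the class's margin of 0.3 kcal/mol; on this step the class's rule is the closer of the two. B3LYP-D3(BJ)/def2-SVP puts this step's electronic reaction energy too high: on the same geometries ωB97M-V/def2-TZVP gives -50.5 kcal/mol.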